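Start at the reactant end of the path, with nothing taken on trust and only the drawing to read. Two partners stand here, and the whole step is written `CC[CH:1]=[N+:4]=[N-:7].CN(C)[C:6]#[C:3]C>>CC[C@H:1]1[N:4]=[N:7][C:3](C)=[C:6]1N(C)C`. In `CC[CH:1]=[N+:4]=[N-:7]`, C1 carries an ethyl group and one hydrogen and is doubly bonded to N4; N4, with the formal positive charge, is doubly bonded in turn to the terminal N7, with the formal negative charge. In `CN(C)[C:6]#[C:3]C`, C6 carries the dimethylamino group, C3 carries a methyl group, and a triple bond joins the two.

The step drawn here, read from left to right, is a 1,3-dipolar cycloaddition of a diazo compound to an alkyne.

The right-hand side of the drawing, `CC[C@H:1]1[N:4]=[N:7][C:3](C)=[C:6]1N(C)C`, holds a ring of five atoms: C1, N4, N7, C3 and C6. In that ring N4 and N7 are doubly bonded, and so are C3 and C6. Two bonds form: C1-C6 and N7-C3. C1-N4 drops to a single bond. C6-C3, drawn triple on the left, stands double on the right. The dimethylamino group stays on C6, the methyl group on C3, and the ethyl group on C1.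

Those are the drawn facts; the rest has to come from the calculation. Its terms come next, and a sceptic reads them closely. Energies are given in electronic energy at B3LYP-D3(BJ)/def2-SVP in the gas phase and a barrier is counted from the complex of the two partners, unless something else is named. Bond orders are Wiberg bond orders in the IAO basis.

Where does the transition state lie? The transition state is reached at 30% of the stretch of the path in which the bonds change. At that point, which lengths and orders do C1-C6 and N7-C3 show? 30% of the way along the stretch of the path in which the bonds change, the electronic energy at B3LYP-D3(BJ)/def2-SVP in the gas phase lies 22.1 kcal/mol above the complex of the two partners; C1-C6 measures 2.34 Å (bond order 0.27), N7-C3 measures 2.28 Å (0.25). How far have the two forming bonds come there? The two forming bonds have made 25% of their change in bond order at the transition state, on average: by that measure (under 40% early, over 60% late) it is early; where it lies on the way, in per cent of the stretch, is another measure.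

How high is that climb, counted at each of two levels? The climb comes out as a 22.1 kcal/mol barrier above the complex of the two partners, in electronic energy at B3LYP-D3(BJ)/def2-SVP in the gas phase. Beside it stands a 24.1 kcal/mol barrier above the complex of the two partners, in electronic energy at ωB97M-V/def2-TZVP//B3LYP-D3(BJ)/def2-SVP in the gas phase. The path has a single stage.

And on the way down, where do C1-C6 and N7-C3 stand? 75% of the way along the stretch of the path in which the bonds change, the electronic energy at B3LYP-D3(BJ)/def2-SVP in the gas phase lies 11.6 kcal/mol below the complex of the two partners; C1-C6 measures 1.80 Å (bond order 0.83), N7-C3 measures 1.78 Å (0.82). At 75% of that stretch the path is not yet at its end: the energy there lies 42.6 kcal/mol above the minimum at the product end of the path. The calculation gives a -54.2 kcal/mol reaction energy between the minima at the two ends of the path, in electronic energy at B3LYP-D3(BJ)/def2-SVP in the gas phase.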